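`CCOc1cc[n:4]cc1.C[CH:1](C)[Br:8]`

Notes to self, structures first. The ring nitrogen N4 carries no substituent in the starting azine, and the ethoxy group stands on the ring carbon straight across the six-membered ring from it. The other partner is small: C1 bears two methyl groups, one hydrogen and Br8. So the reacting carbon is a secondary one, and both of its carbon neighbours are plain methyl groups.

Drawn out, the step is `CCOc1cc[n:4]cc1.C[CH:1](C)[Br:8]>>CCOc1cc[n+:4]([CH:1](C)C)cc1.[Br-:8]`. As drawn, from left to right, this step is a Menshutkin-type alkylation of an azine at nitrogen by an alkyl halide. Reading across the arrow, N4-C1 forms and C1-Br8 breaks. N4 ends with a formal positive charge, the two methyl groups stay on C1, and Br8 ends as bromide with a formal negative charge.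

What would one expect from the structures alone? The forecaster pictured N4 attacking C1 from the side opposite Br8. It reasoned that the ethoxy group would make the nitrogen lone pair more available. The two methyl groups on C1 should stand in the way of that approach and should push the barrier above what a methyl carbon would give. The forecaster assumed that the polar medium would favour the ion pair. The salt was expected to lie below the neutral reactants, and the forecaster thought that the two methyl groups beside N4 in the cation would take back some of that driving force.

Now the energies themselves. Energies are given in electronic energy at ωB97M-V/def2-TZVP//B3LYP-D3(BJ)/ma-def2-SVP (with p functions on hydrogen) in a conductor-like polarizable continuum model of acetonitrile, unless something else is named, and a barrier is counted from the separated molecules; the geometries were optimised in that medium too. The calculation puts the saddle point at a barrier of 17.9 kcal/mol in electronic energy above the separated molecules at ωB97M-V/def2-TZVP//B3LYP-D3(BJ)/ma-def2-SVP (with p functions on hydrogen) in a conductor-like polarizable continuum model of acetonitrile. On the height of that saddle point, the blind forecast of 25.0 kcal/mol for the barrier in electronic energy above the separated molecules at ωB97M-V/def2-TZVP//B3LYP-D3(BJ)/ma-def2-SVP (with p functions on hydrogen) in a conductor-like polarizable continuum model of acetonitrile came out 7.1 kcal/mol too high.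

A barrier needs a zero, and the two partners offer a second one: the minimum in which they already lie together. The saddle point then stands at a barrier of 18.9 kcal/mol in electronic energy above the complex of the two partners at ωB97M-V/def2-TZVP//B3LYP-D3(BJ)/ma-def2-SVP (with p functions on hydrogen) in a conductor-like polarizable continuum model of acetonitrile. The gap between the two zeros has its own number at the level of the geometries, so I note it as well. Counted from the complex of the two partners the barrier in electronic energy at B3LYP-D3(BJ)/ma-def2-SVP (with p functions on hydrogen) in a conductor-like polarizable continuum model of acetonitrile is 1.6 kcal/mol higher than counted from the separated molecules. One caution: in a basis of this size each partner borrows the other's basis functions once the two are close, which lowers the complex and the transition state by a few kcal/mol against the separated molecules (basis-set superposition).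

Next question: what happens when the structures stay fixed and only the method changes? Set side by side, with the saddle point and the minima on both sides kept as optimised at B3LYP-D3(BJ)/ma-def2-SVP (with p functions on hydrogen), the barrier in electronic energy above the separated molecules in a conductor-like polarizable continuum model of acetonitrile comes to 12.0 kcal/mol at B3LYP-D3(BJ)/ma-def2-SVP (with p functions on hydrogen), 18.7 kcal/mol at M06-2X/def2-TZVP, 17.0 kcal/mol at PBE0-D3(BJ)/def2-TZVP, 17.9 kcal/mol at ωB97X-D/def2-TZVP and 17.9 kcal/mol at ωB97M-V/def2-TZVP.

That leaves where the step leads. The step comes with a -20.0 kcal/mol reaction energy in electronic energy between the separate, relaxed molecules of the two sides at ωB97M-V/def2-TZVP//B3LYP-D3(BJ)/ma-def2-SVP (with p functions on hydrogen) in a conductor-like polarizable continuum model of acetonitrile. The blind forecast of -9.0 kcal/mol for the reaction energy in electronic energy between the separate, relaxed molecules of the two sides at ωB97M-V/def2-TZVP//B3LYP-D3(BJ)/ma-def2-SVP (with p functions on hydrogen) in a conductor-like polarizable continuum model of acetonitrile came out 11.0 kcal/mol too high. The path shows a -24.5 kcal/mol reaction energy in electronic energy between the minima at the two ends of the path at ωB97M-V/def2-TZVP//B3LYP-D3(BJ)/ma-def2-SVP (with p functions on hydrogen) in a conductor-like polarizable continuum model of acetonitrile. The same path also shows a -28.2 kcal/mol reaction energy in electronic energy between the minima at the two ends of the path at B3LYP-D3(BJ)/ma-def2-SVP (with p functions on hydrogen) in a conductor-like polarizable continuum model of acetonitrile.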